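A: In the 4-pyridyl member, `C[C:3](=[O:7])[C@@H:9](c1ccncc1)[SiH:1](C)C`, C9 carries Si1 with its two methyl groups, a hydrogen and the 4-pyridyl ring, and C9 is bonded to the carbonyl carbon C3, which bears O7 and a methyl group.

B: And the 3-furyl member?

A: `C[C:3](=[O:7])[C@H:9](c1ccoc1)[SiH:1](C)C` has the same arrangement, with a 3-furyl ring on C9.

B: What has to happen to these atoms?

A: The step as drawn for the 4-pyridyl member is `C[C:3](=[O:7])[C@@H:9](c1ccncc1)[SiH:1](C)C>>C/[C:3]([O:7][SiH:1](C)C)=[CH:9]/c1ccncc1`. Si1-O7 forms and Si1-C9 breaks. C9-C3 gains double-bond character and C3-O7 drops to a single bond.

B: Where does the varied group stand relative to all that?

A: On C9 itself, the atom at which Si1-C9 breaks.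

B: What would one expect from that position?

A: The forecaster reasoned that the electron pair of the breaking bond would stay largely on C9. It reasoned that the transition state would have carbanion-like character there. The forecaster thought that the ring would modulate that charge through conjugation. A 4-pyridyl ring should delocalize negative charge from C9 onto its nitrogen. A 3-furyl ring should offer weak stabilization for that charge, and it might even destabilize it. The forecaster expected the 4-pyridyl member to have the lower barrier. It reasoned that the charge build-up would be partial, and that this would limit the gap between the two barriers. The level is ωB97M-V/def2-TZVP//B3LYP-D3(BJ)/def2-SVP in the gas phase and the energies are given in electronic energy, unless something else is named; a barrier is counted from the reactant at its lowest located minimum. As for the order of the two barriers, the blind forecast that the 4-pyridyl member would have the lower barrier holds: the barrier in electronic energy above the reactant at its lowest located minimum at ωB97M-V/def2-TZVP//B3LYP-D3(BJ)/def2-SVP in the gas phase for the 3-furyl member, 32.3 kcal/mol, is higher than that for the 4-pyridyl member, 31.0 kcal/mol. The blind forecast of 3.0 kcal/mol for the gap by which the 4-pyridyl member would lie below the other, both barriers taken in electronic energy above the reactant at its lowest located minimum at ωB97M-V/def2-TZVP//B3LYP-D3(BJ)/def2-SVP in the gas phase, came out 1.7 kcal/mol too large, which counts as a hit.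

B: And stated from one member to the other?

A: In the calculation, the barrier in electronic energy above the reactant at its lowest located minimum at ωB97M-V/def2-TZVP//B3LYP-D3(BJ)/def2-SVP in the gas phase of the 4-pyridyl member lies 1.3 kcal/mol below that of the 3-furyl member.

B: Now the transition states. What of the two bonds at silicon?

A: Charges are IAO charges and bond orders are Wiberg bond orders in the IAO basis, at B3LYP-D3(BJ)/def2-SVP. The two members are about the same in the share of its change in bond order that Si1-O7 has made, the share of its change in bond order that Si1-C9 has made, the charge on Si1 and the charge on C9, all at the transition state. On the position along the path, the transition state is central in both members.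

B: What sits on O7, the atom that takes up Si1?

A: At that atom, the charge on O7 at the transition state of the 3-furyl member, -0.49 e, is more negative than that at the transition state of the 4-pyridyl member, -0.46 e.

B: Where does the step end?

A: The silyl ethers stand at the end of the path, and the reaction energy in electronic energy between the separate, relaxed molecules of the two sides at ωB97M-V/def2-TZVP//B3LYP-D3(BJ)/def2-SVP in the gas phase for the 3-furyl member, -12.4 kcal/mol, is lower than that for the 4-pyridyl member, -11.1 kcal/mol.

B: And the barriers at the level of the geometries?

A: There, the barrier in electronic energy above the reactant at its lowest located minimum at B3LYP-D3(BJ)/def2-SVP in the gas phase for the 3-furyl member, 35.2 kcal/mol, is higher than that for the 4-pyridyl member, 33.8 kcal/mol.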